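On seeing `O=[N+]([O-])/[CH:4]=[CH:9]/[CH:1]=[CH2:2].C/[N:7]=[CH:8]/C1CC1>>C[N:7]1[C@@H:4]([N+](=O)[O-])[CH:9]=[CH:1][CH2:2][C@H:8]1C1CC1`, the forecaster thought of the nitro group on C4, which should pull electron density out of the whole diene. As drawn, from left to right, this step is a hetero-Diels-Alder reaction of a diene with a heterodienophile. Partner A is `[CH2:2]=[CH:1]/[CH:9]=[CH:4]/[N+](=O)[O-]`, which bears C1, C2, C4 and C9, and partner B is `C/[N:7]=[CH:8]/C1CC1`, which bears N7 and C8.

Read straight off the drawing, C2-C8 and C4-N7 are the new bonds, and they close a six-membered ring through N7, C4, C9, C1, C2 and C8. C1-C9 rises to a double bond. C2-C1 and C9-C4 drop to single bonds, and C8-N7 drops to a single bond. The nitro group stays on C4, the methyl group on N7 and the cyclopropyl group on C8.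

The forecaster reasoned that the pull of the nitro group would leave C2 a weak nucleophile. It judged C8 to be the electrophilic end of the imine, with N7 bringing its lone pair and its methyl group. The forecaster expected C2-C8 to be the tighter of the two new bonds at the transition state, since it mistook carbon reaching toward the imine carbon for the better polar match, though the nitro group makes C2 an electrophilic end too. It reasoned that N7 would approach C4 reluctantly, since a nitrogen lone pair next to a carbon carrying the nitro group would gain little stabilisation at the start. The forecaster concluded that C4-N7 should stay considerably longer than C2-C8. For the height of the climb, the forecaster argued that an imine would be a sluggish partner, and that the diene would be deactivated. It also reasoned that no acid would be there to activate the nitrogen. With one bond well formed and the other still long, the transition state should lie central along the path.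

Now the calculated structure. At the transition state the reacting atoms form a ring of six atoms, in the endo arrangement with the cyclopropyl group as the reference. The path runs in one stage, with a single imaginary frequency of 521i cm-1 at the saddle point.

The carbon-carbon closure comes first on the page, with a C2-C8 distance of 2.14 Å at the transition state. The forecast of 2.05 Å for C2-C8 is 0.09 Å shorter than the calculated value and counts as a hit. The nitrogen end of the ring shows a C4-N7 distance of 2.03 Å. The forecast of 2.50 Å for C4-N7 is 0.47 Å longer than the calculated value. The guess that C4-N7 would stay considerably longer than C2-C8 does not hold, as C4-N7 is the shorter of the two. The finished ring has a C2-C8 distance of 1.54 Å at the product end of the path and a C4-N7 distance of 1.39 Å.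

Distances are one measure of a bond in the making, and electron sharing is another. The charges are IAO charges and the bond orders are of Wiberg's kind, in the IAO basis, at B3LYP-D3(BJ)/def2-SVP. The bond order of C2-C8 at the transition state, 0.42, and that of C4-N7, 0.43, are about the same. Along the old diene chain the calculation has a bond order of 1.45 for C1-C9 at the transition state, a bond order of 1.42 for C2-C1 and a bond order of 1.38 for C9-C4. The imine bond shows a bond order of 1.44 for C8-N7. Measured against the two ends of the path, C2-C8 has made 43% of its change in bond order, and C4-N7 has made 38% of its change in bond order. On average the two forming bonds stand at 40% of their change in bond order. The blind forecast that the transition state would be central holds: this is a central transition state.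

What about the electrons passing between the two molecules? Partner B offers the HOMO of partner B at -6.8 eV at B3LYP-D3(BJ)/def2-SVP, and partner A offers the LUMO of partner A at -2.9 eV at B3LYP-D3(BJ)/def2-SVP. The gap from the HOMO of partner B to the LUMO of partner A at B3LYP-D3(BJ)/def2-SVP, 3.8 eV, is smaller than the gap from the HOMO of partner A to the LUMO of partner B at B3LYP-D3(BJ)/def2-SVP, 7.4 eV. At the saddle point, partner B has given up 0.04 e of charge at the transition state, and partner A has taken up 0.04 e of charge at the transition state.

That leaves the energy, the figure a chemist planning this step would ask for. Unless something else is named, barriers are counted from the separated molecules and given in enthalpy, in the gas phase, at ωB97M-V/def2-TZVP//B3LYP-D3(BJ)/def2-SVP. For the whole step the calculation has a -30.1 kcal/mol reaction energy at ωB97M-V/def2-TZVP//B3LYP-D3(BJ)/def2-SVP in the gas phase, in enthalpy, between the separate, relaxed molecules of the two sides. The cost of the climb begins with bending each molecule into its transition-state shape. The electronic distortion energy of partner A at B3LYP-D3(BJ)/def2-SVP in the gas phase, 28.5 kcal/mol, is larger than that of partner B, 12.1 kcal/mol. Against that bill stands an electronic interaction energy of -22.8 kcal/mol between the two distorted partners at the transition state at B3LYP-D3(BJ)/def2-SVP in the gas phase. The 28.5 kcal/mol of electronic energy to distort partner A, the 12.1 kcal/mol of electronic energy to distort partner B and the electronic interaction energy of -22.8 kcal/mol between them add up to the barrier of 17.8 kcal/mol in electronic energy above the separated molecules at B3LYP-D3(BJ)/def2-SVP in the gas phase. The figure to carry away from the structures is a 25.6 kcal/mol barrier at ωB97M-V/def2-TZVP//B3LYP-D3(BJ)/def2-SVP in the gas phase, in enthalpy, above the separated molecules. The blind forecast of 25.0 kcal/mol for the barrier in enthalpy above the separated molecules at ωB97M-V/def2-TZVP//B3LYP-D3(BJ)/def2-SVP in the gas phase lies 0.6 kcal/mol under the calculated value and counts as a hit.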